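A methoxymethyl group sits on one reacting carbon and an ethylsulfonyl group on the other: `COC[C:4]#[N+:7][S-:3].CCS(=O)(=O)[C:6]#[N:2]>>CCS(=O)(=O)[c:6]1[s:3][n:7][c:4](COC)[n:2]1`. C4 carries the methoxymethyl group and is triple-bonded to N7, which holds the formal plus charge. N7 in turn holds S3, which has the formal minus charge. C6 carries the ethylsulfonyl group and is triple-bonded to N2. Partner A is `COC[C:4]#[N+:7][S-:3]`, which bears S3, C4 and N7, and partner B is `CCS(=O)(=O)[C:6]#[N:2]`, which bears N2 and C6. As drawn, from left to right, this step is a 1,3-dipolar cycloaddition of a nitrile sulfide to a cyano group.

Reading across the arrow, C4-N2 and S3-C6 are the two bonds that form, and the drawing shows none breaking. The product is a five-membered ring that keeps both side groups. C4-N7 and N2-C6 start as triple bonds and end up inside that ring.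

As somebody who has to make this ring, I want to see the saddle point. How long are the two new contacts there? The optimised structure has C4-N2 at 2.35 Å and S3-C6 at 2.40 Å at the transition state. And how far has each new bond come? Bond orders are Wiberg bond orders in the IAO basis and charges are IAO charges, at B3LYP-D3(BJ)/def2-SVP. At the saddle point the structure has a bond order of 0.17 for C4-N2 at the transition state and a bond order of 0.33 for S3-C6. The two starting triple bonds stand at a bond order of 2.32 for C4-N7 and a bond order of 2.58 for N2-C6. The two forming bonds have made 18% of their change in bond order on average, and the saddle point is early.

Which way do the electrons run between the two partners? Looking at their orbitals, the gap from the HOMO of partner B to the LUMO of partner A at B3LYP-D3(BJ)/def2-SVP, 8.3 eV, is larger than the gap from the HOMO of partner A to the LUMO of partner B at B3LYP-D3(BJ)/def2-SVP, 4.7 eV. Following the electrons through the saddle point, partner A has given up 0.26 e of charge at the transition state, and partner B has taken up 0.26 e of charge at the transition state.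

Now the energies, where energies are given in electronic energy at B3LYP-D3(BJ)/def2-TZVP//B3LYP-D3(BJ)/def2-SVP in the gas phase and a barrier is counted from the separated molecules, unless something else is named. What does it cost to bend each partner into shape? The electronic distortion energy of partner A at B3LYP-D3(BJ)/def2-SVP in the gas phase, 11.4 kcal/mol, is larger than that of partner B, 5.8 kcal/mol. Against that bill stands an electronic interaction energy of -23.7 kcal/mol between the two distorted partners at the transition state at B3LYP-D3(BJ)/def2-SVP in the gas phase.

How high is the climb? The calculation gives a barrier that comes to 4.2 kcal/mol in electronic energy above the complex of the two partners at B3LYP-D3(BJ)/def2-TZVP//B3LYP-D3(BJ)/def2-SVP in the gas phase. The same saddle point has a barrier that comes to -2.5 kcal/mol in electronic energy above the separated molecules at B3LYP-D3(BJ)/def2-TZVP//B3LYP-D3(BJ)/def2-SVP in the gas phase. Counted from the separated molecules this barrier is negative: the two first bind to a complex 6.7 kcal/mol below them, and the saddle point still lies below where they started.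

Where does the step end? The finished ring comes with a -59.2 kcal/mol reaction energy in electronic energy between the separate, relaxed molecules of the two sides at B3LYP-D3(BJ)/def2-TZVP//B3LYP-D3(BJ)/def2-SVP in the gas phase.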